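In the reaction as drawn, `COC(=O)C[NH2+:3][BH3-:8].C1CC1[N:9]=[CH2:6]>>COC(=O)C[NH:3][BH2:8].C1CC1[NH:9][CH3:6]`, N3 carries a (methoxycarbonyl)methyl group, the hydrogen H3 and the boron atom B8, and B8 carries H8. The phenyl member puts a phenyl ring on that same nitrogen: `c1ccc([NH2+:3][BH3-:8])cc1.C1CC1[N:9]=[CH2:6]>>c1ccc([NH:3][BH2:8])cc1.C1CC1[NH:9][CH3:6]`. The partner `[CH2:6]=[N:9]C1CC1` is common to both members, with a cyclopropyl ring on N9 and a methylene end at C6. B8-H8 breaks and H8-C6 forms, H3-N3 breaks and H3-N9 forms, and C6-N9 drops to a single bond. The varied group sits directly on N3, an atom that loses a bond, and one atom away from B8, which loses H8. In the (methoxycarbonyl)methyl member a methylene stands between N3 and the ester group, whereas the ring of the phenyl member is bonded to N3 directly.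

The forecaster reasoned that the ester group would exert an inductive pull through the methylene. It expected the phenyl group to withdraw to a comparable extent, so the transfer of H8 should be weakened alike in both members. The forecaster argued that the difference would lie in the proton transfer and in the product. It reasoned that the ring would take up the lone pair developing on N3 as H3 left, and that this should ease the loss of H3 and stabilise the forming product. It expected the ring to compete with boron for that lone pair, which should offset part of the gain. The forecaster concluded that the phenyl member would have the lower barrier and guessed a figure for the gap.

The setting, unless another is named: electronic energy, ωB97M-V/def2-TZVP//B3LYP-D3(BJ)/def2-SVP, the gas phase, with a barrier measured from the separated molecules. On the direction of the effect, the blind forecast that the phenyl member would have the lower barrier holds: the barrier in electronic energy above the separated molecules at ωB97M-V/def2-TZVP//B3LYP-D3(BJ)/def2-SVP in the gas phase for the phenyl member, 12.0 kcal/mol, is lower than that for the (methoxycarbonyl)methyl member, 14.1 kcal/mol. The blind forecast of 1.5 kcal/mol for the gap by which the phenyl member would lie below the other, both barriers taken in electronic energy above the separated molecules at ωB97M-V/def2-TZVP//B3LYP-D3(BJ)/def2-SVP in the gas phase, came out 0.6 kcal/mol too small, which counts as a hit. The barrier in electronic energy above the separated molecules at ωB97M-V/def2-TZVP//B3LYP-D3(BJ)/def2-SVP in the gas phase of the phenyl member lies 2.1 kcal/mol below that of the (methoxycarbonyl)methyl member. The barrier in electronic energy above the separated molecules at B3LYP-D3(BJ)/def2-SVP in the gas phase for the (methoxycarbonyl)methyl member, 5.4 kcal/mol, is higher than that for the phenyl member, 3.9 kcal/mol.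

The transition states come next. The charges are IAO charges and the bond orders are of Wiberg's kind, in the IAO basis, at B3LYP-D3(BJ)/def2-SVP. N3 bears the change, and the bonds to ask about at the hydrogen it loses are H3-N3 and H3-N9. The two members are about the same in the H3-N9 distance, the H3-N3 distance, the charge on H3, the charge on N3 and the charge on C6, all at the transition state.

The remaining bonds are those around H8, on the boron side of the step. H8-C6 at the transition state of the (methoxycarbonyl)methyl member, 1.53 Å, is shorter than that bond at the transition state of the phenyl member, 1.64 Å. At the boron end, the (methoxycarbonyl)methyl member has B8-H8 at 1.35 Å at the transition state of the (methoxycarbonyl)methyl member, and the phenyl member has B8-H8 at 1.32 Å at the transition state of the phenyl member.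

How evenly do the bonds change within each member? At the transition state of the (methoxycarbonyl)methyl member, H3-N9, H8-C6, H3-N3 and B8-H8 are about equally far along. At the transition state of the phenyl member, H3-N3 and H3-N9 are about equally far along, and at the transition state of the phenyl member, B8-H8 and H8-C6 are about equally far along. The transition state is early in both members.

N9 is the atom that takes up H3. The charge on N9 at the transition state of the (methoxycarbonyl)methyl member, -0.35 e, is more negative than that at the transition state of the phenyl member, -0.32 e.

Where does the step end? The reaction energy in electronic energy between the separate, relaxed molecules of the two sides at ωB97M-V/def2-TZVP//B3LYP-D3(BJ)/def2-SVP in the gas phase for the (methoxycarbonyl)methyl member, -28.3 kcal/mol, is higher than that for the phenyl member, -33.0 kcal/mol.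

How does the barrier go with the H8-C6 distance at the transition state?

In this pair the lower barrier in electronic energy above the separated molecules at ωB97M-V/def2-TZVP//B3LYP-D3(BJ)/def2-SVP in the gas phase goes with the longer H8-C6 distance at the transition state.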